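`N#C[c:4]1[cH:2][cH:5]o[cH:7]1.O=C1C=C(F)C(=O)[CH:1]=[CH:3]1`

Which bonds have to be made and which broken? C5 of `N#C[c:4]1[cH:2][cH:5]o[cH:7]1` has to bond to C3 of `O=C1[CH:3]=[CH:1]C(=O)C(F)=C1`, and C7 has to bond to C1: C5-C3 and C7-C1 form. No bond is broken outright. C5-C2 drops to a single bond, C4-C7 drops to a single bond, and C3-C1 drops to a single bond, while C2-C4 rises to a double bond. C4 carries the cyano group. The fluorine stands on the other carbon-carbon double bond of its ring, and that double bond stays as drawn. The atoms C5, C3, C1, C7, C4 and C2 form a ring of six atoms at the transition state, which the calculation describes as endo.

What has to be known next? How high does that saddle point stand, measured from what zero, and how much does the figure depend on the method and the medium? Each of these has to be pinned down before a figure means anything. Barriers are counted from the separated molecules; unless something else is named they are given in electronic energy, in the gas phase, at ωB97M-V/def2-TZVP//B3LYP-D3(BJ)/def2-SVP. On that footing, the climb to the saddle point is a barrier in electronic energy above the separated molecules at ωB97M-V/def2-TZVP//B3LYP-D3(BJ)/def2-SVP in the gas phase that comes to 16.5 kcal/mol.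

That is one figure from one method. What happens when the geometries stay fixed and only the method for the energy changes? Side by side, the barrier in electronic energy above the separated molecules in the gas phase, always with the saddle point and the minima on both sides as optimised at B3LYP-D3(BJ)/def2-SVP, comes to 13.7 kcal/mol at B3LYP-D3(BJ)/def2-SVP, 13.7 kcal/mol at M06-2X/6-31G(d), 12.5 kcal/mol at PBE0-D3(BJ)/def2-TZVP, 19.0 kcal/mol at ωB97X-D/def2-TZVP and 16.5 kcal/mol at ωB97M-V/def2-TZVP. A sceptic then takes each method in turn against the one that produced the geometries. In the first pairing, going from B3LYP-D3(BJ)/def2-SVP to M06-2X/6-31G(d)//B3LYP-D3(BJ)/def2-SVP, in electronic energy in the gas phase, moves the barrier, counted from the separated molecules, by 0.0 kcal/mol, which counts as about the same. In the second, going from B3LYP-D3(BJ)/def2-SVP to PBE0-D3(BJ)/def2-TZVP//B3LYP-D3(BJ)/def2-SVP, in electronic energy in the gas phase, lowers the barrier, counted from the separated molecules, by 1.2 kcal/mol. In the third, going from B3LYP-D3(BJ)/def2-SVP to ωB97X-D/def2-TZVP//B3LYP-D3(BJ)/def2-SVP, in electronic energy in the gas phase, raises the barrier, counted from the separated molecules, by 5.3 kcal/mol.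

Every figure so far belongs to the molecules alone. What does a surrounding continuum do to the barrier? For one solvent, going from the gas phase to a conductor-like polarizable continuum model of acetonitrile at B3LYP-D3(BJ)/def2-SVP, in electronic energy, moves the barrier, counted from the separated molecules, by 0.8 kcal/mol, which counts as about the same. For a second solvent, going from the gas phase to a conductor-like polarizable continuum model of toluene at B3LYP-D3(BJ)/def2-SVP, in electronic energy, moves the barrier, counted from the separated molecules, by 0.4 kcal/mol, which counts as about the same. Finally, going from the gas phase to the SMD (solvation model based on density) continuum model of toluene at B3LYP-D3(BJ)/def2-SVP, in electronic energy, moves the barrier, counted from the separated molecules, by 0.4 kcal/mol, which counts as about the same.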